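How high is the barrier for this step?

The drawing comes first: `C[C@H]([C@@H]1O[C@H]1C[C@@H]1CO[C@@H](Cc2ccoc2)[C@H](O)[C@@H]1[OH:4])[C@H](C)O.CN(C)c1cc[n+:9]([C:3](C)=O)cc1.CC(=O)[O-:5]>>C[C@H]([C@@H]1O[C@H]1C[C@@H]1CO[C@@H](Cc2ccoc2)[C@H](O)[C@@H]1[O:4][C:3](C)=O)[C@H](C)O.CC(=O)[OH:5].CN(C)c1cc[n:9]cc1`

What happens here is an acyl transfer from an acyl pyridinium ion to an alcohol, with a carboxylate taking the proton.

The substrate has a six-membered ring with one oxygen atom in it, a three-membered ring with one oxygen atom in its side chain, a furan ring on a methylene group, and three hydroxyl groups. O4 is one of the two hydroxyl oxygens on the ring that bears the side chain, and H4 sits on it. The carbon that holds O4 has the other ring hydroxyl on one neighbour and the side chain on the other. C3 is the acetyl carbon: it carries a methyl group and a carbonyl oxygen, and it is bonded to N9, the ring nitrogen of the pyridinium, which bears the formal positive charge. A dimethylamino group stands on the ring carbon opposite N9. O5 is an oxygen of the acetate and bears the formal negative charge.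

At C3, O4-C3 forms and C3-N9 breaks. At H4, O4-H4 breaks and H4-O5 forms.

What do these contacts look like at the saddle point? How long is C3-N9 there, how close is O4 to C3, and where does H4 stand between O4 and O5?

At the nitrogen, the calculation yields C3-N9 at 1.48 Å at the reactant end of the path and C3-N9 at 1.54 Å at the transition state. The bond that H4 gives up shows an O4-H4 separation of 1.00 Å in the path's first minimum and O4-H4 at 1.22 Å in the transition structure. The contact between H4 and the acetate oxygen shows an H4-O5 separation of 1.19 Å in the transition state and H4-O5 at 0.98 Å in the path's last minimum. The new bond at the acetyl carbon shows O4-C3 at 1.91 Å at the transition state and O4-C3 at 1.38 Å at the path's end.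

Lengths are one view of these contacts. For the bonding in the same structure, GFN2-xTB yielded the Wiberg bond orders. At C3 the computed structure has an O4-C3 bond order of 0.34 at the saddle point and a C3-N9 bond order of 0.81. At H4 it has an O4-H4 bond order of 0.37 and an H4-O5 bond order of 0.45.

Now to the opening question. For the energies, barriers count from the minimum at the start of the path, as gas-phase electronic energy; at the reactant end the molecules form a single complex. Behind the energies and coordinates stands a neural network potential, OrbMol v2. The potential approximates ωB97M-V with def2-TZVPD. A small network trained on like steps at the potential's target DFT level corrected each electronic energy. The step has a 6.1 kcal/mol barrier. The start is one located arrangement of the partners, in one conformer, which need not be the lowest.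

And the products? The step comes with an energy of reaction of -12.8 kcal/mol between the minima at either end, the products lying together as one complex. Zero-point energy is missing from the electronic energies, and a hydrogen moves in this step. A hydrogen bond that is not drawn joins a hydroxyl hydrogen of the substrate that stays on its atom to O5 at the start and at the saddle point. The path ends with the pyridine off the carbon, and a shallow adduct in between cannot be ruled out at the reference level.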